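The ring of reacting atoms at the saddle point of `C1CC1[N+:7](=[CH2:1])[O-:4].C[N:9]=[CH2:5]>>C[N:9]1[CH2:1][N:7](C2CC2)[O:4][CH2:5]1` has five members: C1, N7 and O4 come from one molecule, C5 and N9 from the other. As drawn, from left to right, this step is a 1,3-dipolar cycloaddition of a nitrone to an imine.

The nitrone `[CH2:1]=[N+:7]([O-:4])C1CC1` supplies a chain of three atoms. C1 is a methylene end, bonded to two hydrogens and, through a double bond, to N7. N7 carries the formal positive charge and also bears a cyclopropyl group, joined through one of that group's ring carbons. O4 is bonded to N7 alone and carries the formal negative charge. The imine `[CH2:5]=[N:9]C` supplies a pair of atoms. C5 is a second methylene end, doubly bonded to N9, and N9 bears a methyl group. Each molecule thus has its one substituent other than hydrogen on a nitrogen: the cyclopropyl group on N7, the methyl group on N9. The two carbons at the reacting ends carry hydrogens alone.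

Reading the labels across the two molecules gives the new connections. C1 of the nitrone meets N9 of the imine, and C1-N9 forms. O4 of the nitrone meets C5 of the imine, and O4-C5 forms as the other new bond. C1-N7 drops to a single bond, and N9-C5 drops to a single bond. N7-O4 is drawn as a single bond on both sides of the arrow. No bond is drawn as broken, and every atom of the two molecules stays in the product. The formal charges on N7 and O4 are gone from the product, where both atoms are neutral as drawn.

The product `C[N:9]1[CH2:5][O:4][N:7](C2CC2)[CH2:1]1` is a saturated five-membered ring. Walking round it from N9 leads through C1, N7, O4 and C5 and back to N9. C1 stands between two nitrogens, and C5 stands between O4 and N9. N7 keeps the cyclopropyl group, with its three-membered ring intact as drawn, and N9 keeps the methyl group. The transition state of this step has the exo shape.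

A bond's progress is the share made of its change in Wiberg bond order from end to end of the path; the energies, electronic, in the gas phase, at B3LYP-D3(BJ)/def2-SVP, count from the complex of the two partners. The barrier comes to 16.2 kcal/mol, the reaction energy to -16.2 kcal/mol. The saddle point in numbers: C1-N9 2.05 Å (bond order 0.41) and O4-C5 1.97 Å (bond order 0.44). At the saddle point the two forming bonds have come 43% of their way on the mean; its class, 39 steps computed alike, has a median of 44%, with eight of ten from 39% to 47%: this step lies inside that span. Halved at the median of their reaction energies, -12.6 kcal/mol, these steps show a median of 43% at the saddle points of the more downhill half and of 46% in the other half: in this class the bonds have come less far at the saddle points of the more downhill steps; this step is of the more downhill half. Three classes, computed alike and ordered by their median reaction energies, each with that median and, behind it, the median of how far the bonds have come at its saddle points: a 1,3-dipolar cycloaddition of a nitrile imine to an alkene, 279 steps: -56.1 kcal/mol, 23%; this step's class, 39 steps: -12.6 kcal/mol, 44%; a cheletropic loss of sulfur dioxide from a 3-sulfolene to a diene, 485 steps: +1.0 kcal/mol, 54%. On a next step of this step's class allow for 5 points to either side of the class's median: eight of ten or more of its steps lie within that; less far the more downhill that next step is. At the more reliable ωB97M-V/def2-TZVP the median reaction energy for the cheletropic loss of sulfur dioxide from a 3-sulfolene to a diene would be about +14 kcal/mol in place of +1.0 kcal/mol.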